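`FC(F)(F)[C:3]([CH:6]=[CH2:9])=[O:1].CCS[CH:8]=[CH2:7]`

I start with the groups on the reacting atoms. C3 carries the trifluoromethyl group and a double bond to O1. C3 also holds C6, and C6 is double-bonded to the methylene end C9. In the other molecule, C8 carries the ethylthio group through sulfur and is double-bonded to the methylene end C7. I write the step out: `FC(F)(F)[C:3]([CH:6]=[CH2:9])=[O:1].CCS[CH:8]=[CH2:7]>>CCS[C@@H:8]1[O:1][C:3](C(F)(F)F)=[CH:6][CH2:9][CH2:7]1`.

As drawn, from left to right, this step is a hetero-Diels-Alder reaction of a heterodiene with an alkene.

I commit to the bonds. Two bonds form, C9-C7 and O1-C8. The drawn product has a six-membered ring holding one oxygen. C6-C3 rises to a double bond. C3-O1 drops to a single bond. C7-C8 drops to a single bond, and so does C9-C6.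

Now the expectations from the structures. The forecaster reasoned that the trifluoromethyl group would pull the orbitals of the oxygen-containing diene down in energy. It reasoned that the sulfur lone pair would push electron density onto C7. C7 should then be the nucleophilic end, and it should pair with the electrophilic terminus C9. So C9-C7 should be the bond further along, and O1-C8 should form mainly past the saddle point. The forecaster expected one transition state on a path that would run in two stages. The good polar pairing should keep the barrier down. The transition state should be early, and O1-C8 should be barely started there.

Now I walk the path. Energies are given in electronic energy at B3LYP-D3(BJ)/def2-SVP in the gas phase and a barrier is counted from the complex of the two partners, unless something else is named. The transition state computed for this step is the exo one. The bond orders are of Wiberg's kind, in the IAO basis.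

I watch C9-C7 and O1-C8. Once 25% of the stretch of the path in which the bonds change lies behind, the electronic energy at B3LYP-D3(BJ)/def2-SVP in the gas phase has come to 10.7 kcal/mol above the complex of the two partners; C9-C7 measures 2.19 Å (bond order 0.30), O1-C8 measures 2.58 Å (0.09).

Where does the transition state lie? The transition state is reached at 35% of the stretch of the path in which the bonds change. On its position, the blind forecast that the transition state would be early holds: the two forming bonds have made 32% of their change in bond order at the transition state, on average: by that measure (under 40% early, over 60% late) it is early; where it lies on the way, in per cent of the stretch, is another measure.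

How high is the saddle? The calculation gives a 17.6 kcal/mol barrier at ωB97M-V/def2-TZVP//B3LYP-D3(BJ)/def2-SVP in the gas phase, in electronic energy, above the complex of the two partners. The path itself has a 12.1 kcal/mol barrier at B3LYP-D3(BJ)/def2-SVP in the gas phase, in electronic energy, above the complex of the two partners. The blind forecast of 13.0 kcal/mol for the barrier in electronic energy above the complex of the two partners at B3LYP-D3(BJ)/def2-SVP in the gas phase was 0.9 kcal/mol too high, which counts as a hit.

Do C9-C7 and O1-C8 change together or one after the other? The blind forecast that C9-C7 would change before O1-C8 along the path holds: along the path C9-C7 changes before O1-C8. C9-C7 reaches half of its change at 35% of the stretch of the path in which the bonds change, and O1-C8 reaches half of its change at 69% of that stretch. For the shape of the path, the blind forecast that the path would run in two stages does not hold: the path has a single stage.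

I turn to O1-C8 once more, with C9-C7 beside it. Once 75% of the stretch of the path in which the bonds change lies behind, the electronic energy at B3LYP-D3(BJ)/def2-SVP in the gas phase has come to 1.2 kcal/mol below the complex of the two partners; C9-C7 measures 1.57 Å (bond order 0.94), O1-C8 measures 1.97 Å (0.54).

At 75% of that stretch the path is not yet at its end: the energy there lies 29.9 kcal/mol above the minimum at the product end of the path. The step comes with a reaction energy of -31.1 kcal/mol at B3LYP-D3(BJ)/def2-SVP in the gas phase, in electronic energy, between the minima at the two ends of the path.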